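In the labelled reactant `C[C:10]1=[CH:1][CH:6]=[C:2](c2ccccc2)[CH2:8][S:7](=O)(=O)[CH2:9]1`, the sulfur S7 carries two oxygens and is bonded to two methylene carbons, C8 and C9, each with two hydrogens. C8 is attached to C2, a ring carbon that bears the phenyl group, and C9 is attached to C10, a ring carbon that bears the methyl group. C1 and C6 each carry one hydrogen and link C10 to C2. The seven-membered ring consists of S7, the two methylene carbons and these four carbons, and its two drawn double bonds are C1-C10 and C2-C6.

The step as drawn is `C[C:10]1=[CH:1][CH:6]=[C:2](c2ccccc2)[CH2:8][S:7](=O)(=O)[CH2:9]1>>C[C:10](/[CH:1]=[CH:6]\[C:2](c1ccccc1)=[CH2:8])=[CH2:9].O=[S:7]=O`.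

As drawn, from left to right, this step is a cheletropic loss of sulfur dioxide from a 2,7-dihydrothiepine 1,1-dioxide to a hexa-1,3,5-triene whose middle double bond is cis along the chain.

One molecule gives two. Two bonds break, C8-S7 and C9-S7, and S7 with its two oxygens makes up `O=S=O`. C1-C10 drops to a single bond, and C2-C6 drops to a single bond. C8-C2 rises to a double bond, C6-C1 rises to a double bond, and C10-C9 rises to a double bond. The open chain `[CH2:9]=[C:10](C)/[CH:1]=[CH:6]\[C:2](=[CH2:8])c1ccccc1` has no ring apart from the phenyl group: its two ends are the methylene carbons C8 and C9, now bonded to no sulfur, and its three double bonds are the three new ones.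

Both barriers count from the reactant at its lowest located minimum, at B3LYP-D3(BJ)/def2-SVP in the gas phase, with geometries and harmonic frequencies of that level; in this class one molecule passes through the saddle point.

The energy that vibrations keep at absolute zero, the zero-point energy, differs between starting point and saddle point: that difference is added to the electronic barrier.

With zero-point energy the barrier of this step reads 20.4 kcal/mol, in electronic energy 23.2 kcal/mol: they differ by the correction, -2.8 kcal/mol.

Over 109 counted steps of the class: a median correction of -2.7 kcal/mol, -3.0 kcal/mol to -2.5 kcal/mol for four in five; this step's correction lies inside that range.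

On a further step of the class take 2.7 kcal/mol off the electronic barrier and keep a margin of 0.3 kcal/mol: that held in at least four of five counted steps.

Applied here the rule yields 20.5 kcal/mol, the calculation 20.4 kcal/mol; that leaves 0.1 kcal/mol, which is inside the margin. On the same geometries the more reliable ωB97M-V/def2-TZVP gives this step an electronic barrier of 39.6 kcal/mol.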